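Where do the protons sit at the transition state of this step, and how high is its barrier?

Let us begin with the structures as drawn: `c1ccc(SC/C(=N\O)c2cc(c(c(c2)[C@:8](OCC(F)(F)F)([NH+:6]2CCCC2)[O-:11])OC)C(C)(C)C)cc1.[O:1]=[c:7]1[nH:2]cccc1>>c1c(c(c(cc1/C(=N/O)CSc1ccccc1)C(C)(C)C)OC)[C@@:8]([N:6]1CCCC1)(OCC(F)(F)F)[OH:11].[n:2]1cccc[c:7]1[OH:1]`. C8 carries four groups: the substituted benzene ring, the trifluoroethoxy group, O11 with its negative charge, and N6 with its positive charge. N6 is the nitrogen of the pyrrolidine ring, and it bears H6. In the pyridone, N2 bears H2, and O1 is the carbonyl oxygen on C7. N2 is bonded to C7 as well. Two bonds to hydrogen have to break, N6-H6 and N2-H2. Two have to form, O11-H2 and H6-O1. In the products O11 bears the former H2, O1 bears the former H6, and the two formal charges of the substrate are gone.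

The change drawn is a proton relay by way of 2-pyridone which converts a zwitterionic tetrahedral adduct into the neutral form.

What would one look for from these structures alone? The forecaster reasoned that charges on nearby atoms would be very costly with nothing to stabilise them. The forecaster thought that O11 would be a strong base and the ammonium nitrogen a strong acid. The forecaster argued that neutralising both charges should be strongly downhill, and it expected the reactants to sit in a shallow well. It guessed the barrier from the shallowness of that well. The forecaster reasoned that O11 would drive the transfer, so H2 should be largely across at the transition state. The forecaster thought that the pyridone would become a much stronger base at O1 on losing H2, and it expected H6 to lie nearer to N6 at the saddle point.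

Now the lengths. For the two bonds that break, the calculation gives N6-H6 measuring 1.04 Å at the path's start and N2-H2 at 1.05 Å at the path's start. N2-H2 in the transition structure, 1.37 Å, is longer than N6-H6, 1.09 Å. On the receiving side, O11-H2 in the transition state, 1.14 Å, is shorter than H6-O1, 1.50 Å. The blind guess of 1.15 Å for O11-H2 at the transition state lay 0.01 Å too long. For the bond to O1, the forecast of 1.45 Å for H6-O1 was 0.05 Å too short.

Lengths can be paired with a second measure. GFN2-xTB yielded the bond orders, of Wiberg's kind. The forming pair appears as O11-H2 with a bond order of 0.51 at the transition state and H6-O1 with a bond order of 0.19. The breaking pair appears as N6-H6 with a bond order of 0.70 and N2-H2 with a bond order of 0.34. The heavy-atom framework shows C8-O11 with a bond order of 1.12, C8-N6 with a bond order of 0.82 and O1-C7 with a bond order of 1.39.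

That leaves your second question, the height.

OrbMol v2 (a neural network potential) provided both energies and geometries. The measure is gas-phase free energy (low modes after Grimme, 1 atm and 298 K), from the path's first minimum, unless noted; in that minimum the molecules form one complex. The step has a 3.3 kcal/mol barrier. As for that height, the blind guess of 2.5 kcal/mol for the barrier lay 0.8 kcal/mol too low. The balance of the step is a reaction energy of -0.1 kcal/mol between the two end minima, with the products together as one complex. At this level and between these minima, the step is less downhill than the forecaster expected. The path was traced from one initial conformer. The potential mimics ωB97M-V/def2-TZVPD. To agree with DFT on like steps, the energy of the saddle point was lowered by three tenths of a kcal/mol.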